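Which groups sit at the reacting atoms? In `C/[N+:4]([O-:8])=[CH:3]/c1cccs1.CO[C:9]#[CH:6]>>CO[C:9]1=[CH:6][O:8][N:4](C)[C@H:3]1c1cccs1`, the nitrone carbon C3 bears one hydrogen and a thiophene ring, attached through the ring carbon next to sulfur. N4 bears a methyl group and O8; it carries the formal positive charge and O8 the formal negative one. In the alkyne, C9 bears a methoxy group and the terminal carbon C6 bears one hydrogen.

The step drawn here, read from left to right, is a 1,3-dipolar cycloaddition of a nitrone to an alkyne.

Which bonds change between the labelled atoms? C3-C9 forms, joining the nitrone carbon to the methoxy-bearing alkyne carbon. O8-C6 forms at the terminal alkyne carbon. C3-N4 drops to a single bond, and C9-C6 drops to a double bond.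

What is new in the product? It contains a five-membered ring of one nitrogen, one oxygen and three carbons. C3 is now a stereocentre, N4 and O8 carry no formal charge, and the ring double bond has the methoxy group on C9 and O8 on C6.

The geometries come from B3LYP-D3(BJ)/def2-SVP; the barriers, electronic energies in the gas phase, count from the complex of the two partners. At B3LYP-D3(BJ)/def2-SVP this step's barrier is 21.0 kcal/mol, at ωB97M-V/def2-TZVP 23.4 kcal/mol: a move by +2.4 kcal/mol. Computed alike, 55 steps of its class show a median move of +1.8 kcal/mol; eight of ten moves range from +0.7 kcal/mol to +3.2 kcal/mol: this step lies inside that span. For a next step computed alike, put the ωB97M-V/def2-TZVP barrier at the B3LYP-D3(BJ)/def2-SVP barrier plus the class's median, allowance 1.4 kcal/mol: the sum lay that near in eight of ten or more of the steps counted. Taken as it is, this step's barrier at B3LYP-D3(BJ)/def2-SVP misses the one at ωB97M-V/def2-TZVP by 2.4 kcal/mol; after the median is added the sum, 22.8 kcal/mol, stands 0.6 kcal/mol away, within the allowance. This step is one of the 55 steps counted.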